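`c1cc([N+]([O-])=O)ccc1/[CH:7]=[CH:4]/[C:3]([NH:1][c:2]1nc(-c2c(C)cc(C)cc2C)cs1)=[O:5]`

A benzene ring with methyl groups on both carbons flanking its point of attachment, and another on the carbon opposite, is joined by a single bond to a thiazole ring, and this thiazole carries the amide nitrogen N1 at C2, between its ring sulfur and ring nitrogen, in `c1cc([N+]([O-])=O)ccc1/[CH:7]=[CH:4]/[C:3]([NH:1][c:2]1nc(-c2c(C)cc(C)cc2C)cs1)=[O:5]`, molecule A. The carbonyl carbon C3 on N1 leads through the alkene C4-C7 to a further benzene ring, which bears a nitro group opposite the alkene. In `c1ccc2c([O:15][C@H:11]([C:16](=[O:14])[NH:10][c:12]3cccc[c:8]3[O:9]C)C2)c1`, molecule B, a benzene ring carries the amide nitrogen N10 at C12 and a methoxy group, through O9, at the neighbouring C8. The carbonyl carbon C16 on N10 is bonded to C11, a ring carbon beside O15, in an oxygen-containing ring fused to another benzene ring. The step, each time, is a rotation about the bond from carbon to nitrogen of an N-aryl amide. At the moving part both drawings show the same unit: a carbonyl carbon bearing its oxygen, joined to a nitrogen that holds a hydrogen and an aromatic carbon. They part at the neighbours: N1 sits on a thiazole carbon and C3 on an alkene carbon, whereas N10 sits on a benzene carbon beside the methoxy group and C16 on a ring carbon beside O15. The source of both geometries and energies is a neural network potential named OrbMol v2. In molecule A the atoms to watch are O5 on C3, and C2 and H1 on N1. In the form it leaves C2 of molecule A stands on the side of O5, and in the form it reaches H1 does. At the saddle point both groups on N1 of molecule A lean toward O5, one on each face of the carbonyl plane. The torsion O5-C3-N1-H1 of molecule A is about 170° in the form it leaves, 70° at the saddle and about 5° in the form it reaches. The torsion O5-C3-N1-C2 of molecule A reads -60° at the transition state, against about 0° in the form it leaves and about -155° in the form it reaches. C3-N1 of molecule A moves from 1.37 Å through 1.45 Å at the transition state to 1.38 Å. In the form it leaves the sum of the three bond angles at N1 of molecule A is 360°, at the saddle point about 340°, in the form it reaches 358°. In the form it leaves C3-O5 of molecule A is 1.22 Å, at the transition state 1.20 Å, in the form it reaches 1.21 Å. The tilt about C3-C4, counted from flat, of molecule A is about 30° in the form it leaves, about 5° at the saddle and about 45° in the form it reaches. The potential approximates ωB97M-V/def2-TZVPD. Molecule B adds a feature of its own: an oxygen outside the carbonyl sits on either flank of the amide, O9 of the methoxy group on the aryl flank and O15 of the fused ring on the acyl flank, and H10 on N10 can be followed against each. In the form it leaves C12 of molecule B stands on the side of O14, and in the form it reaches H10 does. At the transition state C12 and H10 of molecule B straddle the carbonyl plane and lean toward O14. The torsion O14-C16-N10-H10 of molecule B moves from about 180° through 69° in the transition structure to about 0°. The torsion O14-C16-N10-C12 of molecule B reads -60° in the transition structure, against about 0° in the form it leaves and about 160° in the form it reaches. C16-N10 of molecule B is 1.35 Å in the form it leaves, 1.44 Å in the transition state and 1.36 Å in the form it reaches. The angle sum at N10 of molecule B is 360° in the form it leaves, about 340° in the transition structure and 357° in the form it reaches. C16-O14 of molecule B goes from 1.22 Å in the form it leaves to 1.20 Å at the saddle point and to 1.22 Å in the form it reaches. H10···O9 of molecule B moves from 2.1 Å through 2.1 Å at the transition state to 3.3 Å. H10···O15 of molecule B goes from 2.1 Å in the form it leaves to 3.7 Å at the saddle and to 3.8 Å in the form it reaches. The tilt about C12-N10, counted from flat, of molecule B is about 5° in the form it leaves, about 35° at the saddle point and about 55° in the form it reaches. Energies are gas-phase electronic energy, measured from the starting minimum. The calculation returns a 14.6 kcal/mol barrier for molecule A and a barrier of 20.6 kcal/mol for molecule B. Each barrier comes from one starting conformer only. The end of molecule A lies 5.7 kcal/mol above the start; the profile assigns 8.9 kcal/mol for the reverse step of molecule A. Counted from the start, the final form of molecule B is 4.6 kcal/mol higher, with a barrier of 16.0 kcal/mol for the way back of molecule B on the same profile. Molecule A passes over a barrier 6.0 kcal/mol lower than that of molecule B. Away from the axis, each path also involves other bonds. A turn about C2-N1 of molecule A comes with the motion, and the group joined through C3-C4 of molecule A turns as well. These molecules differ in more than the groups beside the axis. A turn about C12-N10 of molecule B comes with the motion, and a turn about C16-C11 of molecule B comes with the motion. Each molecule has a single located transition state here, and others may exist.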